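In `[CH2:8]=[N+:7]=[N-:1].c1ccc([C:4](c2ccccc2)=[S:2])cc1>>c1ccc([C:4]2(c3ccccc3)[N:1]=[N:7][CH2:8][S:2]2)cc1` the bonds to make are C8-S2 and N1-C4, while C8-N7 and S2-C4 each drop to a single bond and their atoms stay joined.

The step drawn here, read from left to right, is a 1,3-dipolar cycloaddition of a diazo compound to a thiocarbonyl group.

The other way round in which these two partners could join is not computed here, so this calculation says nothing on which way round is preferred.

What does each partner bring to the step? The molecule `[CH2:8]=[N+:7]=[N-:1]` is diazomethane, a chain of three atoms. C8, at one end, bears two hydrogens and a double bond to N7. N7, in the middle, carries the formal positive charge. N1, at the other end, carries the formal negative charge. The molecule `[S:2]=[C:4](c1ccccc1)c1ccccc1` is thiobenzophenone. C4 bears two phenyl groups and a double bond to S2, and S2 has no other neighbour.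

How many atoms does each partner give to the new ring? The chain gives three, C8, N7 and N1, and the thiocarbonyl group gives two, C4 and S2.

What is new in `c1ccc([C:4]2(c3ccccc3)[N:1]=[N:7][CH2:8][S:2]2)cc1`? It has a five-membered ring, drawn with no formal charges on N7 and N1. C4 now bears its two phenyl groups, S2 and N1. S2 now stands between C4 and C8. C8 is a ring methylene group between S2 and N7, and N1 is joined to C4 and N7 and carries no hydrogen.

Counted from the separated molecules: electronic energies, gas phase, geometries from B3LYP-D3(BJ)/def2-SVP throughout.

Between B3LYP-D3(BJ)/def2-SVP and B3LYP-D3(BJ)/def2-TZVP this step's barrier moves by +2.3 kcal/mol: from 2.9 kcal/mol to 5.2 kcal/mol. The median move among 47 steps of its class computed alike is +3.5 kcal/mol; the middle eight tenths reach from +2.3 kcal/mol to +4.1 kcal/mol: this step lies at the lower edge of that span. The class's median added to the barrier at B3LYP-D3(BJ)/def2-SVP estimates the barrier at B3LYP-D3(BJ)/def2-TZVP for a next step computed alike, 1.2 kcal/mol being the allowance: it held in eight of ten or more of these steps. By themselves this step's two barriers differ by 2.3 kcal/mol; the median puts the sum at 6.4 kcal/mol, a distance of 1.2 kcal/mol: within the allowance. This step is not among the 47 steps counted.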